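`O=[N+]([O-])c1cccc(/[CH:8]=[CH:5]/[O:1][CH2:2][C:7]#[CH:4])c1>>O=[N+]([O-])c1cccc([C@H:8]([CH:4]=[C:7]=[CH2:2])[CH:5]=[O:1])c1`

`CCOC(=O)/[CH:8]=[CH:5]/[O:1][CH2:2][C:7]#[CH:4]>>CCOC(=O)[C@H:8]([CH:4]=[C:7]=[CH2:2])[CH:5]=[O:1]`

The two reactions shown share their class: either one, taken from left to right as drawn, is a propargyl Claisen-type [3,3]-sigmatropic rearrangement to an allene.

The single change between the two structures is the group on C8: a 3-nitrophenyl ring in the 3-nitrophenyl member, an ethoxycarbonyl group in the ethoxycarbonyl member. On the left-hand side of each reaction stands an open-chain ether. Its oxygen, O1, links C5 to the methylene carbon C2, and C2 is bonded to C7, one carbon of the terminal alkyne C7-C4. C5 is double-bonded to C8. On the right-hand side stands an allene that also carries an aldehyde. There C8 bears one hydrogen and is bonded to the aldehyde carbon C5 and to C4, one end of the allene.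

For both members, the right-hand side has one new bond, C8-C4, and has lost one, O1-C2. C5-O1 rises to a double bond, and so does C2-C7. C8-C5 drops to a single bond. The triple bond C7-C4 stands as a double bond on the right-hand side.

The changed group is bonded directly to C8 on both sides, and C8 is an atom whose bonds change. In the 3-nitrophenyl member a ring carbon is next to C8, and the nitro group stands further off, with one ring carbon between its own ring carbon and the one bonded to C8. In the ethoxycarbonyl member the carbonyl carbon is next to C8, and the ethyl group stands further off, beyond the ester oxygen.

Which member has the lower, that is the more negative, reaction energy is said only for differences above 1.0 kcal/mol; structures are not part of the comparison: reactants and products are those of B3LYP-D3(BJ)/def2-SVP, and so are the harmonic frequencies; only the kind of energy changes; level and medium stay B3LYP-D3(BJ)/def2-SVP and the gas phase; one definition serves both members: right-hand side less left-hand side, taken between the reactant and the product, each at its lowest located minimum; each free energy is that of ideal gases at 1 atm and 298.15 K.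

In electronic energy, -19.3 kcal/mol is computed as the reaction energy of the 3-nitrophenyl member, -15.9 kcal/mol as that of the ethoxycarbonyl member; the difference comes to 3.4 kcal/mol, and the lower value belongs to the 3-nitrophenyl member.

For the reaction energy in free energy the calculation returns -20.4 kcal/mol for the 3-nitrophenyl member and -18.2 kcal/mol for the ethoxycarbonyl member: a difference of 2.2 kcal/mol, and the 3-nitrophenyl member lies lower.

The ethoxycarbonyl member's reaction energy less the 3-nitrophenyl member's equals the energy of an exchange on paper, in which the ethoxycarbonyl member's reaction runs forwards and the 3-nitrophenyl member's backwards.

The 3-nitrophenyl member's reaction energy shifts by -1.1 kcal/mol between electronic energy and free energy; the ethoxycarbonyl member's shifts by -2.3 kcal/mol; that takes the difference from +3.4 kcal/mol to +2.2 kcal/mol: a change of 1.2 kcal/mol.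

The count for this class covers 79 pairs built from 54 reactions: a reaction energy shifts by 1.2 kcal/mol in the median, a difference by 0.9 kcal/mol (sizes only); eight in ten differences change by 1.5 kcal/mol at most; ranking is possible in electronic energy for 69 pairs: in free energy the ranking comes out the same in 67, opposite in none, too close to call in 2; this pair was itself counted.

For one more pair from the class, take the difference as it stands in electronic energy and use that value in free energy: eight pairs out of ten stay within 1.5 kcal/mol; in 67 of the 69 ranked pairs the lower member stays the same; the 0.9 kcal/mol of a difference compares with 1.2 kcal/mol for a reaction energy on its own: larger, though not double; the counts compare one setting with the other and give no verdict on the harmonic treatment.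

In this pair the difference changes by 1.2 kcal/mol, within the rule's 1.5 kcal/mol; and the 3-nitrophenyl member keeps the lower reaction energy from electronic energy to free energy.

How often such an estimate holds was counted on some computed cases of the class; for further cases it may hold less often.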